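Let us take this case apart slowly, and you start where you always can: with the drawing. The first partner is `[H]/[N:2]=[N:9]\C`. Its reacting atoms are the two nitrogens of a double bond; N2 carries a hydrogen and N9 carries a methyl group. The second partner is `N[C:7](O)=[O:8]`. Here the reacting atoms are the carbonyl carbon C7 and the carbonyl oxygen O8, and C7 also bears an amino group and a hydroxyl group. The product is `C[N:9]1[NH:2][O:8][C@:7]1(N)O`, a ring of four atoms as drawn, made of N9, N2, O8 and C7, with the methyl group still on N9, the hydrogen still on N2, and the amino and hydroxyl groups still on C7.

Which bonds have to change? Read them off. N9-C7 forms, and N2-O8 forms. C7-O8 drops to a single bond, and N9-N2 drops to a single bond as well. At the transition state the reacting atoms form a ring of four atoms.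

What is left open by the drawing? Three things. Does the path run in a single stage or in several? Where on the path does the transition state lie? And how high is the barrier?

Two conventions, and then we walk. On the bonds, by bond order is meant the Wiberg bond order in the IAO basis. On the numbers, energies are given in electronic energy at B3LYP-D3(BJ)/def2-SVP in the gas phase, unless something else is named, and a barrier is counted from the complex of the two partners.

Take the shape of the path as the opening question: the path has a single stage.

Now stop in the middle of the stretch and look at the two contacts across the ring, nitrogen to carbon and nitrogen to oxygen. How long are they, and what does standing there cost? The calculation finds that at 49% of the stretch of the path in which the bonds change the electronic energy at B3LYP-D3(BJ)/def2-SVP in the gas phase is 81.3 kcal/mol above the complex of the two partners, with N9-C7 at 1.77 Å (bond order 0.51), N2-O8 at 1.88 Å (0.46).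

Where is the top from here? In the computed path, the transition state comes at 55% of the stretch of the path in which the bonds change. You can also ask this of the bonds themselves, and then judged by how far the bond changes have come, the transition state is central.

How high is that top? The saddle point stands for a barrier of 81.9 kcal/mol in electronic energy above the complex of the two partners at B3LYP-D3(BJ)/def2-SVP in the gas phase. Recomputing the energy on the same geometries yields a barrier of 82.6 kcal/mol in electronic energy above the complex of the two partners at ωB97M-V/def2-TZVP//B3LYP-D3(BJ)/def2-SVP in the gas phase.

What remains is the product end. Keep your eye on the same two contacts, and on the energy that goes with them once the ring is all but closed. There, at 99% of the stretch of the path in which the bonds change the electronic energy at B3LYP-D3(BJ)/def2-SVP in the gas phase is 68.8 kcal/mol above the complex of the two partners, with N9-C7 at 1.53 Å (bond order 0.85), N2-O8 at 1.51 Å (0.94).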